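Start with what hangs on the ring. The compound `O=[C:8]1[CH2:4][CH:1]=[C:6](c2ccncc2)[CH2:5][O:3]1` is a six-membered ring with one ring oxygen, O3, and a carbonyl at C8, the ring carbon bonded to O3. On the other side of C8 sits C4, a plain methylene. C4 is bonded to C1, which carries one hydrogen and is one end of the ring double bond. The other end of that double bond is C6, and C6 carries the pyridine ring. From C6 a second methylene, C5, leads back to O3, which closes the ring. So the two methylene carbons flank the double bond, one tied to the carbonyl carbon and one tied to the ring oxygen.

Now the step as drawn: `O=[C:8]1[CH2:4][CH:1]=[C:6](c2ccncc2)[CH2:5][O:3]1>>O=[C:8]=[O:3].c1cc([C:6]([CH:1]=[CH2:4])=[CH2:5])ccn1`.

The step drawn here, read from left to right, is a retro-hetero-Diels-Alder loss of carbon dioxide from a 3,6-dihydro-2-pyranone to a diene.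

Reading the two sides against each other tells you what has to happen. C4-C8 breaks and C5-O3 breaks, so the ring comes apart in two places. C8 leaves with O3 and the carbonyl oxygen as `O=[C:8]=[O:3]`. The four carbons C4, C1, C6 and C5 remain as the diene `[CH2:4]=[CH:1][C:6](=[CH2:5])c1ccncc1`, with the pyridine ring still on C6. O3-C8 rises to a double bond. C4-C1 rises to a double bond, and so does C6-C5, while C1-C6 drops to a single bond.

What would one guess from that drawing alone? The forecaster reasoned that this step would run through a single transition state with no intermediate. The forecaster reasoned that breaking C5-O3 would put positive character on C5. The forecaster expected help for C5 from the C1-C6 double bond and, probably mistakenly, from the pyridine ring on C6: that ring is electron-poor and sits on the middle carbon of the allyl unit, where it cannot delocalize the charge. The departing oxygen would be part of a well stabilized carboxylate-like fragment. Breaking C4-C8 would put negative character on C4 beside the carbonyl and leave a poorly stabilized cation on the oxygen side, and the forecaster judged that worse. The forecaster concluded that C5-O3 would stretch well ahead of C4-C8. The forecaster judged the reaction roughly thermoneutral, so the transition state should sit near the middle of the path. The forecaster reasoned that this loss of carbon dioxide would need strong heating and, in keeping with its earlier premise about the pyridine ring, that the aryl group on C6 should help somewhat. It judged the height of the barrier from those two points.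

Now to the calculation. From here on, the level is B3LYP-D3(BJ)/def2-SVP in the gas phase and the energies are given in electronic energy, unless something else is named; a barrier is counted from the minimum at the reactant end of the path. The charges are IAO charges and the bond orders are of Wiberg's kind, in the IAO basis. Look at C4-C8 and C5-O3, the ring bonds that must go. In the calculation, 1% into the stretch of the path in which the bonds change, the electronic energy at B3LYP-D3(BJ)/def2-SVP in the gas phase stands at 10.8 kcal/mol above the minimum at the reactant end of the path; C4-C8 is 1.53 Å long (bond order 0.93), C5-O3 is 1.59 Å long (0.86).

How far along does the top of the climb come, and what do the two ring bonds look like there? The transition state lies at 52% of the stretch of the path in which the bonds change. 52% into the stretch of the path in which the bonds change, the electronic energy at B3LYP-D3(BJ)/def2-SVP in the gas phase stands at 41.0 kcal/mol above the minimum at the reactant end of the path; C4-C8 is 1.82 Å long (bond order 0.57), C5-O3 is 2.14 Å long (0.30). The blind forecast that the transition state would be central holds: judged by how far the bond changes have come, the transition state is central.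

Next comes the height of that top, the number any chemist asks for. The calculation gives a 41.0 kcal/mol barrier in electronic energy above the minimum at the reactant end of the path at B3LYP-D3(BJ)/def2-SVP in the gas phase. Beside it stands a 46.1 kcal/mol barrier in electronic energy above the minimum at the reactant end of the path at ωB97M-V/def2-TZVP//B3LYP-D3(BJ)/def2-SVP in the gas phase. The blind forecast of 38.0 kcal/mol for the barrier in electronic energy above the minimum at the reactant end of the path at B3LYP-D3(BJ)/def2-SVP in the gas phase came out 3.0 kcal/mol too low.

Then the question of sequence: do the two ring bonds let go together, or one behind the other? At the transition state, C5-O3 is further along than C4-C8. Each bond also has its own marker on the path. C5-O3 is half changed at 41% of the stretch of the path in which the bonds change. C4-C8 is half changed at 57% of that stretch. As for the sequence, the blind forecast that C5-O3 would change before C4-C8 along the path holds: along the path C4-C8 lags behind C5-O3.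

Past the top, keep your eye on what is left of the two ring bonds. 77% into the stretch of the path in which the bonds change, the electronic energy at B3LYP-D3(BJ)/def2-SVP in the gas phase stands at 30.8 kcal/mol above the minimum at the reactant end of the path; C4-C8 is 2.12 Å long (bond order 0.22), C5-O3 is 2.31 Å long (0.08). At 77% of that stretch the path is not yet at its end: the energy there lies 30.6 kcal/mol above the minimum at the product end of the path. The step has a 0.2 kcal/mol reaction energy in electronic energy between the minima at the two ends of the path at B3LYP-D3(BJ)/def2-SVP in the gas phase. The blind forecast that the path would run in one stage holds: the path has a single stage.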